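I start with the two molecules, `CO/[CH:4]=[CH:6]/[CH:2]=[CH2:8]` and `COC(=O)[C:1]#[C:7]C(F)(F)F`. C4 carries the methoxy group. C8 is a methylene end. C6 and C2 sit between them, each with one hydrogen. On the other molecule, C1 carries the ester group and C7 carries the trifluoromethyl group. C1 and C7 are joined by a triple bond.

Now the other side: `COC(=O)[C:1]1=[C:7](C(F)(F)F)[C@H:4](OC)[CH:6]=[CH:2][CH2:8]1`. I trace the ring there, atom by atom. It runs C1, C7, C4, C6, C2, C8 and back to C1, a ring of six carbon atoms. The methoxy group stays on C4 and the ester group stays on C1.

I settle the bonds. C8-C1 forms. C4-C7 forms. C8-C2 drops to a single bond. C6-C4 drops to a single bond. C2-C6 rises to a double bond. C1-C7 drops to a double bond. That gives me the step.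

As drawn, from left to right, this step is a Diels-Alder reaction with an alkyne as the dienophile.

Turning an acyl group about its bond to the alkyne carbon can give more than one saddle point, and only one of them is given here, so its barrier is not shown to be the lowest; in a check of twelve reactions of ester and ketone alkynes (b3lyp-d3bj with def2-svp, three starts each, one group turned) two or three were found, the next about as high as the lowest on ten.

At the saddle point, the reacting atoms form a ring of six atoms. I note where the structures come from. The saddle point and the minima on both sides were optimised at B3LYP-D3(BJ)/def2-SVP, in the gas phase. Every other level I use is a single point on those geometries.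

My questions are plain. How high is the barrier at the optimisation level? What does each other level give? How far does each value lie from the first?

Unless something else is named, barriers are counted from the separated molecules and given in electronic energy, in the gas phase, at B3LYP-D3(BJ)/def2-SVP.

I begin with the optimisation level, where the calculation gives a 7.3 kcal/mol barrier in electronic energy above the separated molecules at B3LYP-D3(BJ)/def2-SVP in the gas phase. I move to another basis set on those geometries, and next comes a 6.6 kcal/mol barrier in electronic energy above the separated molecules at B3LYP-D3(BJ)/6-31G(d)//B3LYP-D3(BJ)/def2-SVP in the gas phase. Then comes a third basis set, with an 11.2 kcal/mol barrier in electronic energy above the separated molecules at B3LYP-D3(BJ)/def2-TZVP//B3LYP-D3(BJ)/def2-SVP in the gas phase. The last level brings another functional, and I get a 10.1 kcal/mol barrier in electronic energy above the separated molecules at M06-2X/6-31G(d)//B3LYP-D3(BJ)/def2-SVP in the gas phase.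

Now the reaction energies, level by level in the same order. I begin with a -66.6 kcal/mol reaction energy in electronic energy between the separate, relaxed molecules of the two sides at B3LYP-D3(BJ)/def2-SVP in the gas phase. Next I write down a -67.4 kcal/mol reaction energy in electronic energy between the separate, relaxed molecules of the two sides at B3LYP-D3(BJ)/6-31G(d)//B3LYP-D3(BJ)/def2-SVP in the gas phase. The third entry is a -57.5 kcal/mol reaction energy in electronic energy between the separate, relaxed molecules of the two sides at B3LYP-D3(BJ)/def2-TZVP//B3LYP-D3(BJ)/def2-SVP in the gas phase. The fourth is a -71.2 kcal/mol reaction energy in electronic energy between the separate, relaxed molecules of the two sides at M06-2X/6-31G(d)//B3LYP-D3(BJ)/def2-SVP in the gas phase.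

That leaves the last question, the distance of each barrier from the optimisation level. I keep the same order.

Going from B3LYP-D3(BJ)/def2-SVP to B3LYP-D3(BJ)/6-31G(d)//B3LYP-D3(BJ)/def2-SVP, in electronic energy in the gas phase, moves the barrier, counted from the separated molecules, by 0.7 kcal/mol: the two values count as about the same.

I turn to the third basis set. Going from B3LYP-D3(BJ)/def2-SVP to B3LYP-D3(BJ)/def2-TZVP//B3LYP-D3(BJ)/def2-SVP, in electronic energy in the gas phase, raises the barrier, counted from the separated molecules, by 3.9 kcal/mol.

One level remains. Going from B3LYP-D3(BJ)/def2-SVP to M06-2X/6-31G(d)//B3LYP-D3(BJ)/def2-SVP, in electronic energy in the gas phase, raises the barrier, counted from the separated molecules, by 2.8 kcal/mol.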